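Two bonds have to be broken in `COC[C@]1(C(=O)OC)C[C@H:5]2[CH:1]=[N:2][C@@H:9]1[N:6]=[N:7]2>>COC[C@]1(C(=O)OC)C[CH:5]=[CH:1][N:2]=[CH:9]1.[N:7]#[N:6]`, namely C5-N7 and N6-C9, and no new bond between atoms that are apart in the reactant has to be made. As drawn, from left to right, this step is a retro-Diels-Alder loss of dinitrogen from the bicyclic adduct of an azine and an alkene. The reactant, `COC[C@]1(C(=O)OC)C[C@H:5]2[CH:1]=[N:2][C@@H:9]1[N:6]=[N:7]2`, is a bicycle whose two bridgehead atoms are the carbons C5 and C9. Three bridges of two atoms each link these bridgeheads: C1 and N2, joined by a double bond; N6 and N7, joined by a double bond; and a methylene carbon with a quaternary carbon. Every ring of the bicycle has six members. At C5 stand a hydrogen, N7, C1 and the methylene carbon. At C9 stand a hydrogen, N6, N2 and the quaternary carbon. The quaternary carbon, directly bonded to C9, bears a methyl ester group and a methoxymethyl group, and these are the only substituents of the skeleton. The methylene carbon, directly bonded to C5, bears hydrogens alone. C1 carries one hydrogen, while N2, N6 and N7 carry none. When C5-N7 and N6-C9 break, the two nitrogen atoms N6 and N7 leave the skeleton as dinitrogen, `[N:7]#[N:6]`, and N7-N6 rises to a triple bond. The bonds of the carbon and nitrogen atoms that stay behind are redrawn: C5-C1 rises to a double bond, C9-N2 rises to a double bond, and N2-C1 drops to a single bond. The organic product is `COC[C@]1(C(=O)OC)C[CH:5]=[CH:1][N:2]=[CH:9]1`. Its ring runs through C5, C1, N2, C9, the quaternary carbon and the methylene carbon, and N2 is its one nitrogen atom. This monocycle has six ring members. C5, C1 and C9 each still carry their one hydrogen. The quaternary carbon and the methylene carbon keep the same neighbours on both sides of the arrow, and the ester and methoxymethyl groups stay where they are drawn. C5 and C9 are stereocentres in the reactant as drawn, and the quaternary carbon is the one stereocentre left in the product. Counted from the minimum at the reactant end of the path, the energies are electronic, at B3LYP-D3(BJ)/def2-SVP in the gas phase; how far a bond has come is measured by the share made of its change in Wiberg bond order from end to end of the path. This step's barrier is 8.3 kcal/mol and its reaction energy -31.4 kcal/mol. At the saddle point C5-N7 measures 1.87 Å (bond order 0.55) and N6-C9 measures 1.80 Å (bond order 0.58). On the mean the two breaking bonds have come 40% of their way at the saddle point; the 376 steps of its class computed alike show a median of 39%, eight of ten between 36% and 42%: this step lies inside that span. Of these steps the half with a reaction energy of -35.3 kcal/mol or under has its saddle points at a median of 38%, the other half at 39%: within a point of each other: in this class the two halves do not part; this step is of the less downhill half. Three classes, computed alike and ordered by their median reaction energies, each with that median and, behind it, the median of how far the bonds have come at its saddle points: this step's own class, 376 steps: -35.3 kcal/mol, 39%; 30 steps of the kind a gas-phase four-centre addition of a single alcohol molecule across the carbonyl group of a ketene: -10.6 kcal/mol, 49%; 133 steps of the kind an uncatalysed transfer of two hydrogens from an alcohol to a carbonyl group: +6.0 kcal/mol, 51%. In this step's class the bonds have come within 3 points of the class's median in eight of ten or more of the steps: so much to allow for on a next step of the class.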